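The question is how high the barrier of the step `CC/[N:6]=[C:2](\C)[O:5][C:8](=O)C(F)(F)F>>CC[N:6]([C:2](C)=[O:5])[C:8](=O)C(F)(F)F` lies, how long its forming and breaking bonds are at the transition state, and what that transition state looks like.

The forecaster thought that the trifluoroacetyl group on O5 would simply move over to N6, with nothing added or lost. As drawn on the left, C2 carries a methyl group, a double bond to N6 and a single bond to O5. N6 carries the ethyl group, and C8 is the carbonyl carbon of the trifluoroacetyl group. On the right, N6 bears the ethyl group and two acyl groups, and C2 is the carbonyl carbon of an acetyl group. N6-C8 forms, O5-C8 breaks, C2-O5 rises to a double bond and C2-N6 drops to a single bond.

The forecaster pictured the lone pair of N6 attacking C8 with O5-C8 giving way at the same moment. It reasoned that the electrons of the double bond C2-N6 would shift toward O5 (a mistake, since the π pair moves onto N6), and that O5 would end as the new carbonyl oxygen. The forecaster pictured N6, C2, O5 and C8 as one closed cyclic array at the transition state. The forecaster argued that this cramped geometry should add a penalty on top of the usual cost of carbonyl addition. Several features should help. The forecaster reasoned that the trifluoromethyl group would make C8 strongly electrophilic, so that attack by the nitrogen should be easy. The forecaster judged the imine nitrogen with its ethyl group to be a reasonable nucleophile. It expected the product to be more stable than the starting material because amide-type delocalization should be stronger there. The forecaster concluded that a downhill step and a very electrophilic carbonyl should hold the barrier down.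

For the geometry, the forecaster assumed that a shift of this kind would have two partial bonds of similar length. It expected the forming bond N6-C8 to be slightly longer than the breaking bond O5-C8 because the step should be downhill. It judged bond making and bond breaking to be about equally advanced and concluded that the transition state should be central.

The step drawn here, read from left to right, is a Mumm rearrangement.

For the energies, here the level is ωB97M-V/def2-TZVP//B3LYP-D3(BJ)/def2-SVP in the gas phase, energies are told in free energy (low modes after Grimme, 1 M) and a barrier is measured from the minimum at the reactant end of the path, save where something else is named. The overall step comes out with a -14.5 kcal/mol reaction energy at ωB97M-V/def2-TZVP//B3LYP-D3(BJ)/def2-SVP in the gas phase, in free energy (low modes after Grimme, 1 M), between the minima at the two ends of the path. The climb comes to a barrier of 11.9 kcal/mol at ωB97M-V/def2-TZVP//B3LYP-D3(BJ)/def2-SVP in the gas phase, in free energy (low modes after Grimme, 1 M), above the minimum at the reactant end of the path. The blind forecast of 27.0 kcal/mol for the barrier in free energy (low modes after Grimme, 1 M) above the minimum at the reactant end of the path at ωB97M-V/def2-TZVP//B3LYP-D3(BJ)/def2-SVP in the gas phase turned out 15.1 kcal/mol too high.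

The geometry comes next, beginning with the bond that forms. The computed path has N6-C8 at 1.39 Å at the product end of the path, and the optimised saddle point has N6-C8 at 1.81 Å at the transition state. The forecast of 1.85 Å for N6-C8 turned out 0.04 Å too long, which counts as a hit.

The bond that breaks is the next to ask about. Its computed path runs from O5-C8 at 1.36 Å at the reactant end of the path to O5-C8 at 1.61 Å at the transition state. The forecast of 1.80 Å for O5-C8 turned out 0.19 Å too long.

For the electrons on the reacting atoms, by bond order is meant the Wiberg bond order in the IAO basis, by charge the IAO charge, at B3LYP-D3(BJ)/def2-SVP. The calculation assigns a charge of -0.32 e on N6 at the reactant end of the path, then a charge of -0.24 e on N6 at the transition state. On the oxygen it assigns a charge of -0.33 e on O5 at the reactant end of the path, then a charge of -0.39 e on O5 at the transition state.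

How far have the bonds come? The saddle point has N6-C8 with a bond order of 0.48 and O5-C8 with a bond order of 0.62. Around C2 it has C2-O5 with a bond order of 1.22 and C2-N6 with a bond order of 1.59. Measured as progress, N6-C8 stands at 41% of its change in bond order, and O5-C8 stands at 39% of its change in bond order. On average the two forming and breaking bonds stand at 40% of their change in bond order. The calculation also yields a synchronicity of 0.98 at the transition state. At the transition state, N6-C8 and O5-C8 are about equally far along. The blind forecast that the transition state would be central holds: the saddle point is central.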